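The reactant `NC(=O)/[CH:1]=[CH:5]/[CH2:3][O:6][C:7]#[N:4]` is a chain. A primary amide group sits on C1, C1 is joined by a double bond to C5, and C5 carries the methylene carbon C3. C3 is bonded to O6, and O6 carries the cyano carbon C7 with its terminal nitrogen N4. In the product `NC(=O)[C@@H:1]([N:4]=[C:7]=[O:6])[CH:5]=[CH2:3]` the amide is still on C1, but C1 now bears the nitrogen end of the three-atom unit, and C3 is the end of a vinyl group.

Which bonds must change to get from one drawing to the other? N4-C1 forms and O6-C3 breaks. C3-C5 rises to a double bond, while C5-C1 drops to a single bond. In the three-atom unit C7-O6 rises to a double bond, and the triple bond N4-C7 is drawn as a double bond in the product. The reacting atoms form a ring of six atoms at the transition state, with the amide carbonyl group s-cis to the C5-C1 double bond.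

What would one expect from the structures alone? The forecaster reasoned that a shift of this family should pass through a single cyclic transition state, that no intermediate would be trapped, and that the path would therefore run in one stage. It reasoned that the change of the triple bond into the heteroallene should release much energy, and that this driving force should pull the transition state early. The forecaster thought that the bond to oxygen would loosen readily and that the new bond at the substituted carbon would form later, so O6-C3 was expected to change before N4-C1. The forecaster assumed that the s-cis shape would add some cost, and it reasoned that the barrier should be set accordingly.

Two conventions are needed to follow the path. For the energies, what follows is electronic energy at B3LYP-D3(BJ)/def2-SVP in the gas phase wherever nothing else is named, with each barrier counted from the minimum at the reactant end of the path. For the bonds, the bond orders are of Wiberg's kind, in the IAO basis.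

Where do the two ends of the chain stand at the top of the climb? The atoms to look at are C3 with its oxygen and C1 with the incoming nitrogen: 34% into the stretch of the path in which the bonds change, the electronic energy at B3LYP-D3(BJ)/def2-SVP in the gas phase stands at 11.8 kcal/mol above the minimum at the reactant end of the path; N4-C1 is 2.47 Å long (bond order 0.17), O6-C3 is 2.06 Å long (0.32). On the location of this point, the blind forecast that the transition state would be early holds: judged by how far the bond changes have come, the transition state is early.

How high is that top? The path's own level has a barrier of 11.8 kcal/mol in electronic energy above the minimum at the reactant end of the path at B3LYP-D3(BJ)/def2-SVP in the gas phase. On the same geometries a second level yields a barrier of 17.3 kcal/mol in electronic energy above the minimum at the reactant end of the path at ωB97M-V/def2-TZVP//B3LYP-D3(BJ)/def2-SVP in the gas phase. The blind forecast of 27.0 kcal/mol for the barrier in electronic energy above the minimum at the reactant end of the path at B3LYP-D3(BJ)/def2-SVP in the gas phase was 15.2 kcal/mol too high.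

What does the molecule look like beyond the top, on the way to the product end? The same two distances are the ones to watch: 73% into the stretch of the path in which the bonds change, the electronic energy at B3LYP-D3(BJ)/def2-SVP in the gas phase stands at 0.0 kcal/mol above the minimum at the reactant end of the path; N4-C1 is 1.91 Å long (bond order 0.58), O6-C3 is 2.54 Å long (0.05).

Is there a resting place anywhere between the two ends? As to the form of the profile, the blind forecast that the path would run in one stage holds: the path runs in one stage.

Do the two sigma bonds change at once or in sequence? The forecast that O6-C3 would change before N4-C1 along the path holds: along the path N4-C1 lags behind O6-C3.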